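`C[C:5](=[O:6])[O:2][CH2:9][CH2:4]c1cccc(Cl)c1>>C[C:5]([OH:6])=[O:2].Clc1cccc([CH:4]=[CH2:9])c1`

`C[C:5](=[O:6])[O:2][CH2:9][CH2:4]c1ncco1>>C[C:5]([OH:6])=[O:2].c1coc([CH:4]=[CH2:9])n1`

The two reactions shown share their class: either one, taken from left to right as drawn, is an ester pyrolysis (syn elimination of an acid from a carboxylic or carbonic ester).

The 3-chlorophenyl member and the oxazol-2-yl member differ in one group, the one on C4: a 3-chlorophenyl ring in the former, an oxazol-2-yl ring in the latter. On the left-hand side of each reaction stands one molecule, an acetate ester. Its acyl carbon C5 carries the carbonyl oxygen O6 and the ester oxygen O2; O2 is bonded to the methylene carbon C9, and C9 to C4, which bears the hydrogen H4 and the varied group. On the right-hand side of each reaction stand two molecules: acetic acid and an alkene that carries the varied group. The right-hand side has a new bond, H4-O6. H4-C4 and C9-O2 break. C4-C9 rises to a double bond, O2-C5 rises to a double bond, and C5-O6 drops to a single bond. The varied group sits directly on C4, an atom whose bonds change, on both sides: on a saturated carbon in the ester and on an alkene carbon in the product. Its ring is attached through the carbon between oxygen and nitrogen in the oxazol-2-yl member; in the 3-chlorophenyl member, the chlorine stands at the meta position of the ring.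

Reaction energies are ranked with their signs, the more negative being the lower, and not ranked at 1.0 kcal/mol or less apart; the four numbers rest on the structures optimised at B3LYP-D3(BJ)/def2-SVP; a reaction energy is, for both members, the difference between the separate, relaxed molecules of the two sides, left-hand side subtracted from right-hand side; only the level changes; the reaction energies stay electronic and in the gas phase.

At B3LYP/def2-SVP the reaction energy of the 3-chlorophenyl member is 12.1 kcal/mol and that of the oxazol-2-yl member 12.7 kcal/mol; with a difference of 0.6 kcal/mol no lower member is named.

At B3LYP-D3(BJ)/def2-SVP, 19.0 kcal/mol is computed as the reaction energy of the 3-chlorophenyl member, 17.4 kcal/mol as that of the oxazol-2-yl member, so that the oxazol-2-yl member lies 1.6 kcal/mol lower.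

The oxazol-2-yl member's reaction energy less the 3-chlorophenyl member's equals the energy of an exchange on paper, in which the oxazol-2-yl member's reaction runs forwards and the 3-chlorophenyl member's backwards.

The step from B3LYP/def2-SVP to B3LYP-D3(BJ)/def2-SVP changes the reaction energy of the 3-chlorophenyl member by +6.9 kcal/mol and that of the oxazol-2-yl member by +4.7 kcal/mol; the difference was +0.6 kcal/mol and becomes -1.6 kcal/mol: a change of 2.2 kcal/mol.

From 168 reactions of this class 156 pairs were formed and counted: one reaction energy shifts by 4.5 kcal/mol and a pair's difference by 0.3 kcal/mol (median sizes); in eight pairs out of ten the difference changes by 1.0 kcal/mol at most; for the 85 pairs that can be ranked at B3LYP/def2-SVP, the ranking at B3LYP-D3(BJ)/def2-SVP is the same in 77, reversed in none and too close to call in 8; this pair is one of the pairs counted for the class.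

Given a further pair from this class, the difference at B3LYP/def2-SVP serves as the estimate at B3LYP-D3(BJ)/def2-SVP, to within 1.0 kcal/mol eight times out of ten; of the 85 ranked pairs the ranking survives in 77; single reaction energies are shifted at least twice as much, 4.5 kcal/mol against 0.3 kcal/mol in the median; the accuracy of either level is not what these counts test.

Carried over unchanged, this pair's difference would be off by 2.2 kcal/mol, outside the 1.0 kcal/mol allowed; at B3LYP/def2-SVP no lower member can be named, while at B3LYP-D3(BJ)/def2-SVP the oxazol-2-yl member lies lower.

How often such an estimate holds was counted on some computed cases of the class; for further cases it may hold less often.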